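Given `COCc1ccc(-[c:6]2[n:3][n:2][n:1](C)[n:4]2)cc1>>COCc1ccc([C:6]#[N+:4][N-:1]C)cc1.[N:3]#[N:2]`, which bonds have to change, and what barrier does the step carry?

As drawn, from left to right, this step is a loss of dinitrogen from a 2,5-disubstituted tetrazole to a nitrile imine.

Two bonds have to be broken, C6-N3 and N1-N2, and the drawing has no bond forming between atoms that were apart in the reactant. The reactant is one molecule, built on a five-membered ring of one carbon and four nitrogens, closed in the sequence C6, N3, N2, N1, N4 and back to C6. No hydrogen sits on any atom of this ring. C6, the ring's one carbon, bears a benzene ring, and the position para to C6 on that benzene ring carries a methoxymethyl group. N1 bears a methyl group. N2, N3 and N4 bear no substituent. The two bonds to be broken share no atom: on one side N2 and N3 are bonded to each other, and on the other side N4 is bonded to both C6 and N1. Cutting C6-N3 and N1-N2 therefore divides the ring into two pieces, one of two atoms and one of three. The two-atom piece leaves as dinitrogen, with N2-N3 drawn as a triple bond. The three-atom piece is an open chain in which C6-N4 is drawn as a triple bond; N4 carries a formal positive charge, and N1, still bearing its methyl group, carries a formal negative charge. The benzene ring stays on C6, and its methoxymethyl group is untouched.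

Electronic energies in the gas phase, barriers from the reactant at its lowest located minimum; both levels on geometries from B3LYP-D3(BJ)/def2-SVP. Between M06-2X/def2-TZVP and ωB97M-V/def2-TZVP this step's barrier moves by +1.1 kcal/mol: from 50.6 kcal/mol to 51.7 kcal/mol. That move has a median of +1.2 kcal/mol in its class (125 steps computed alike) and runs from +0.7 kcal/mol to +1.9 kcal/mol in eight of ten: this step lies inside that span. For a next step of this class computed alike: add the class's median to the barrier at M06-2X/def2-TZVP and allow for 0.7 kcal/mol: so near the sum came to the barrier at ωB97M-V/def2-TZVP in eight of ten or more of these steps. Held against this step: the sum, 51.8 kcal/mol, lies 0.1 kcal/mol from the barrier at ωB97M-V/def2-TZVP, 51.7 kcal/mol: inside the allowance.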